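Take the drawing, `c1n[cH:1][n:4][n:8][cH:9]1.CCO[C:7]#[CH:2]>>CCO[c:7]1[cH:1]nc[cH:9][cH:2]1.[N:8]#[N:4]`, and look at the reacting atoms: an ethoxy group sits on C7 of the alkyne, a hydrogen on C2 at its other end, and one hydrogen each on C1 and C9 of the triazine.

The step drawn here, read from left to right, is a Diels-Alder reaction of a triazine or pyridazine with an alkyne in which dinitrogen leaves in the same kinetic step. From the saddle point the path followed at this level leads down to the aromatic ring and dinitrogen and passes the bicyclic adduct's geometry without stopping at a minimum.

What are the two molecules? You have a six-membered triazine ring, in which N4 and N8 are bonded to each other, C9 is bonded to N8 and to the ring's unlabelled carbon, and C1 is bonded to N4 and to the third ring nitrogen. Its partner is ethoxyacetylene, with C2-C7 as the triple bond. Which bonds form? C9-C2 forms and C1-C7 forms, which gives each alkyne carbon a new neighbour from the triazine. Which bonds break? C9-N8 breaks and N4-C1 breaks. What becomes of N8 and N4? They leave as dinitrogen, and N8-N4 is the triple bond of that product. What ring do you draw for the other product? A pyridine of six ring atoms, with C2-C7 as a ring bond, C1 set between C7 and the one remaining nitrogen, and C9 set between C2 and the unlabelled ring carbon.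

Every barrier here is an electronic energy at B3LYP-D3(BJ)/def2-SVP; the geometries are those optimised in the gas phase, and a solvent model enters by single-point energies on them; each barrier stands above the separated molecules. For this step a barrier of 20.5 kcal/mol in a conductor-like polarizable continuum model of acetonitrile stands beside one of 21.2 kcal/mol in the SMD (solvation model based on density) continuum model of acetonitrile, a shift of +0.7 kcal/mol with the change of model. Across the 208 steps counted in this class, the shifts centre on a median of +0.9 kcal/mol, with eight of ten inside +0.4 kcal/mol to +1.4 kcal/mol; this step is one of the counted; it lies within that span. Turning to a further step of this class, its barrier in the conductor-like model of acetonitrile plus 0.9 kcal/mol stands for the one in the SMD model of acetonitrile, the margin being 0.5 kcal/mol, the farthest that the span runs from its median; the margin is on the shift alone, not on how true either model is; more than half of the median shift is margin here (0.5 kcal/mol of 0.9 kcal/mol): the direction carries to a further step, the size much less so. This step's barrier by the rule is 20.5 kcal/mol plus 0.9 kcal/mol, which is 21.4 kcal/mol; in the SMD model of acetonitrile the calculation finds 21.2 kcal/mol, so that 0.2 kcal/mol lies between the two, inside the margin; with nothing added the gap would be 0.7 kcal/mol.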